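Begin with the drawn structures: `CC(C[N:8]1C[C@H](CCC1)Cn1c(nc2ccccc12)CN([C@H]1CCCc2cccnc12)C)C.[CH3:6][Br:7]>>CC(C)C[N@+:8]1([CH3:6])CCC[C@H](Cn2c(CN(C)[C@H]3CCCc4cccnc43)nc3ccccc32)C1.[Br-:7]`. The substrate holds a saturated six-membered ring with one nitrogen in it. That nitrogen is N8. It carries an isobutyl group and two ring methylene groups, and one of these methylene groups is joined to the ring carbon that bears the side chain. No hydrogen sits on N8. The other reacting atom, C6, carries three hydrogens and Br7. The side chain holds four further nitrogen atoms, and all four keep their bonds on both sides of the arrow.

As drawn, the step is a substitution of halide by a tertiary amine.

Two bonds change: N8-C6 forms and C6-Br7 breaks. In the product N8 carries four carbon groups and a formal positive charge, and Br7 is a bromide anion. Four questions are open. How do the three atoms stand at the transition state? How far has each bond changed there? Which partner gives up charge? How high is the barrier?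

Take the geometry. The saddle point shows N8-C6 of length 1.96 Å and C6-Br7 at 2.45 Å in the transition state, with an angle N8-C6-Br7 of 179° in the transition state. For scale, the same two bonds show C6-Br7 measuring 1.94 Å in the path's first minimum and an N8-C6 distance of 1.50 Å at the path's end.

Now the bonding in that structure. For this question, bond orders (Wiberg) and charges are those of GFN2-xTB. The saddle point has an N8-C6 bond order of 0.38 at the saddle point and a C6-Br7 bond order of 0.57.

Which of the two reactants supplies the electrons for the new bond? In the calculation, the substrate has given up charge at the transition state, and the bromomethane has taken up charge at the transition state.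

That leaves the height of the barrier. For the energy, gas-phase electronic energy is meant, measured from the complex of both partners, unless said otherwise. OrbMol v2 (a neural network potential) yielded both geometries and energies. This step has a barrier that comes to 24.7 kcal/mol. One starting conformer underlies the barrier. The potential was trained to match ωB97M-V in def2-TZVPD.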